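The bonds to be made and broken are read from the labelled reaction `Br[C:5]#[N+:9][O-:1].C/[N:3]=[CH:6]/CC(F)(F)F>>C[N:3]1[C:5](Br)=[N:9][O:1][C@@H:6]1CC(F)(F)F`. The step drawn here, read from left to right, is a 1,3-dipolar cycloaddition of a nitrile oxide to an imine. Two bonds form, C5-N3 and O1-C6, and no bond breaks as drawn. The C5-N9 triple bond drops to a double bond, and the N3-C6 double bond drops to a single bond. The nitrile oxide `[O-:1][N+:9]#[C:5]Br` is a short chain: a bromine atom stands on C5, C5 is triply bonded to N9, and N9 is singly bonded to O1. N9 carries the formal positive charge and O1 the formal negative charge. C5 and O1 are the two ends of the three-atom unit that reacts. The imine `C/[N:3]=[CH:6]/CC(F)(F)F` contributes its N3-C6 double bond, drawn with the E configuration. N3 bears a methyl group. C6 bears one hydrogen and a methylene group, and that methylene carbon carries the trifluoromethyl group. The carbon end of the nitrile oxide, C5, is joined to the imine nitrogen N3, and its oxygen end, O1, is joined to the imine carbon C6. At the saddle point the reacting atoms O1, N9, C5, N3 and C6 form a ring of five atoms. The product `C[N:3]1[C:5](Br)=[N:9][O:1][C@@H:6]1CC(F)(F)F` holds a new five-membered ring, closed by the C5-N3 and O1-C6 bonds, and it carries no formal charges. In this ring C5 keeps its bromine atom and now bears N3 as well, O1 is bonded to C6, and C6 is a stereocentre.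
Barriers from the separated molecules, in electronic energy, in the gas phase, on geometries optimised at B3LYP-D3(BJ)/def2-SVP. 4.6 kcal/mol at B3LYP-D3(BJ)/def2-SVP, 9.1 kcal/mol at ωB97M-V/def2-TZVP: this step's barrier moves by +4.5 kcal/mol between the two. The 66 steps of its class computed alike show +4.3 kcal/mol in the median for that change, eight of ten between +3.4 kcal/mol and +5.4 kcal/mol: this step lies inside that span. What to allow for on a next step of this class computed alike: 1.1 kcal/mol around the barrier at B3LYP-D3(BJ)/def2-SVP with the class's median added, as in eight of ten or more of these steps. For this step too the sum came within the allowance: 8.9 kcal/mol, 0.2 kcal/mol from its barrier at ωB97M-V/def2-TZVP; taken as it is, the barrier at B3LYP-D3(BJ)/def2-SVP misses that at ωB97M-V/def2-TZVP by 4.5 kcal/mol; this step is itself among the 66 steps counted.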